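`c1coc([C:8]2=[CH:7][CH2:9][CH2:1]2)c1`

A furan ring, attached through the carbon next to its oxygen, stands on C8 of a cyclobutene. C8 is one end of the ring double bond; C7, the other end, carries one hydrogen. The remaining ring atoms, C9 and C1, are methylene carbons, with C1 bonded to C8 and C9 bonded to C7. The reaction to follow is `c1coc([C:8]2=[CH:7][CH2:9][CH2:1]2)c1>>c1coc([C:8]([CH:7]=[CH2:9])=[CH2:1])c1`. Reactant and product contain the same atoms, so the step is an isomerisation, and neither structure bears a formal charge. The four-membered ring of the reactant is absent from the product, where the same four carbons form an open chain. C1-C9 is the ring bond that shares no atom with the double bond, and it is the bond that breaks. No new connection between atoms appears: every other bond of the reactant stays between the same two atoms. The electrons of C1-C9 and those of the second bond in the double bond C8-C7 are redistributed over the chain of four carbons. In the product C8 is doubly bonded to C1, C7 is doubly bonded to C9, and C8-C7 is a single bond. The product is thus a butadiene with the furan ring on an inner carbon, C8, and with C1 and C9 as its two terminal methylene groups. The furan ring keeps its bonds as drawn, and its link to C8 stays a single bond. C7 keeps its one hydrogen and each methylene carbon keeps its two, so no hydrogen moves. How high is the barrier to this ring opening?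

No structure was relaxed in a solvent: each number there rests on single points at the gas-phase geometries and is set against the gas phase; energies are electronic, at B3LYP-D3(BJ)/def2-SVP, the barrier counted from the minimum at the reactant end of the path; 0.5 kcal/mol or less counts as about the same. The calculation finds a barrier of 35.1 kcal/mol in the gas phase for this ring opening. In the conductor-like model acetonitrile lowers the barrier by 0.2 kcal/mol and toluene lowers it by 0.1 kcal/mol: both count as about the same as in the gas phase. In SMD acetonitrile raises the barrier by 0.8 kcal/mol and toluene raises it by 1.0 kcal/mol. For toluene SMD leaves the barrier 1.1 kcal/mol above the conductor-like model's, the larger of the two gaps between the models. By charge is meant the IAO charge. The labelled atoms are C8, which bears the furan ring, its ring neighbours C7 and C1, and C9, which links C7 to C1; C1-C9 breaks, C1-C8 rises to a double bond, C7-C9 rises to a double bond, and C8-C7 drops to a single bond. At the transition state the labelled atoms bear about as much charge, signs aside, as at the reactant end of the path. Take 100 steps computed alike whose labelled atoms bear about as much charge, signs aside, at the transition state: acetonitrile in the conductor-like model lowers the barrier in 48 of them, leaves it about the same in 35 and raises it in 17; this step is among the 35 with about the same barrier; in SMD acetonitrile raises this step's barrier.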